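In `C1C[N+:5]([O-:3])=[CH:4]C1`, a ring of five atoms, C4 carries one hydrogen and a ring methylene group and is doubly bonded to N5. N5 carries a positive formal charge, a second ring methylene group and O3, which carries a negative formal charge. In `CC(=O)N(C)C[C:2]#[CH:7]`, C7 is the end of a carbon-carbon triple bond and carries one hydrogen, while C2 carries a methylene group attached to the nitrogen of an amide; that nitrogen also bears a methyl group and an acetyl group. The step as drawn is `C1C[N+:5]([O-:3])=[CH:4]C1.CC(=O)N(C)C[C:2]#[CH:7]>>CC(=O)N(C)C[C:2]1=[CH:7][C@H:4]2CCC[N:5]2[O:3]1`. The step drawn here, read from left to right, is a 1,3-dipolar cycloaddition of a nitrone to an alkyne. Two bonds form, C4-C7 and O3-C2. C4-N5 drops to a single bond, and C7-C2 is drawn triple on the left and double on the right. The new ring of the product holds O3, N5, C4, C7 and C2, five atoms, and it shares C4-N5 with the old ring.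

The saddle point and the minima on both sides were optimised at B3LYP-D3(BJ)/def2-SVP in the gas phase, and at this saddle point the reacting atoms form a ring of five atoms. How high is the barrier on these structures? How much energy separates the two sides? How far do both numbers differ when another level is applied to the same structures? Energies are given in electronic energy at B3LYP-D3(BJ)/def2-SVP in the gas phase and a barrier is counted from the separated molecules, unless something else is named. The calculation gives a barrier of 3.4 kcal/mol in electronic energy above the separated molecules at B3LYP-D3(BJ)/def2-SVP in the gas phase. For the whole step it returns a reaction energy of -53.5 kcal/mol in electronic energy between the separate, relaxed molecules of the two sides at B3LYP-D3(BJ)/def2-SVP in the gas phase.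

Single points on these structures come next, one level after another. A change of basis set alone yields a barrier of 2.9 kcal/mol in electronic energy above the separated molecules at B3LYP-D3(BJ)/6-31G(d)//B3LYP-D3(BJ)/def2-SVP in the gas phase. The two sides are then separated by a reaction energy of -55.3 kcal/mol in electronic energy between the separate, relaxed molecules of the two sides at B3LYP-D3(BJ)/6-31G(d)//B3LYP-D3(BJ)/def2-SVP in the gas phase. In electronic energy in the gas phase, the change from B3LYP-D3(BJ)/def2-SVP to B3LYP-D3(BJ)/6-31G(d)//B3LYP-D3(BJ)/def2-SVP moves the barrier, counted from the separated molecules, by 0.5 kcal/mol: the two values count as about the same.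

What happens with that basis set once the dispersion term is left out? The saddle point then stands at a barrier of 12.1 kcal/mol in electronic energy above the separated molecules at B3LYP/6-31G(d)//B3LYP-D3(BJ)/def2-SVP in the gas phase. The step has a reaction energy of -47.6 kcal/mol in electronic energy between the separate, relaxed molecules of the two sides at B3LYP/6-31G(d)//B3LYP-D3(BJ)/def2-SVP in the gas phase. In electronic energy in the gas phase, the change from B3LYP-D3(BJ)/def2-SVP to B3LYP/6-31G(d)//B3LYP-D3(BJ)/def2-SVP raises the barrier, counted from the separated molecules, by 8.7 kcal/mol.

The basis set of the geometry's own level, paired with another functional, yields a barrier of 6.0 kcal/mol in electronic energy above the separated molecules at ωB97X-D/def2-SVP//B3LYP-D3(BJ)/def2-SVP in the gas phase. The two sides are then separated by a reaction energy of -58.3 kcal/mol in electronic energy between the separate, relaxed molecules of the two sides at ωB97X-D/def2-SVP//B3LYP-D3(BJ)/def2-SVP in the gas phase. In electronic energy in the gas phase, the change from B3LYP-D3(BJ)/def2-SVP to ωB97X-D/def2-SVP//B3LYP-D3(BJ)/def2-SVP raises the barrier, counted from the separated molecules, by 2.6 kcal/mol.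

The two remaining levels share one further basis set. The former of them yields a barrier of 10.4 kcal/mol in electronic energy above the separated molecules at M06-2X/def2-TZVP//B3LYP-D3(BJ)/def2-SVP in the gas phase. Its figure for the whole step is a reaction energy of -50.6 kcal/mol in electronic energy between the separate, relaxed molecules of the two sides at M06-2X/def2-TZVP//B3LYP-D3(BJ)/def2-SVP in the gas phase. In electronic energy in the gas phase, the change from B3LYP-D3(BJ)/def2-SVP to M06-2X/def2-TZVP//B3LYP-D3(BJ)/def2-SVP raises the barrier, counted from the separated molecules, by 7.0 kcal/mol. The latter yields a barrier of 8.8 kcal/mol in electronic energy above the separated molecules at ωB97M-V/def2-TZVP//B3LYP-D3(BJ)/def2-SVP in the gas phase. Its figure for the whole step is a reaction energy of -53.8 kcal/mol in electronic energy between the separate, relaxed molecules of the two sides at ωB97M-V/def2-TZVP//B3LYP-D3(BJ)/def2-SVP in the gas phase. In electronic energy in the gas phase, the change from B3LYP-D3(BJ)/def2-SVP to ωB97M-V/def2-TZVP//B3LYP-D3(BJ)/def2-SVP raises the barrier, counted from the separated molecules, by 5.4 kcal/mol.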